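What a forecaster has in hand for this step is the drawn structures and the list of bonds that change; the numbers of the calculation stay hidden from it. The reaction is written `O=[C:6](O)[CH3:8].O[N:9]=[CH2:4]>>O=[C:6](O)[N:9](O)[CH2:4][CH3:8]`. Partner A is `[CH3:8][C:6](=O)O`, which bears C6 and C8, and partner B is `[CH2:4]=[N:9]O`, which bears C4 and N9. In partner A the carboxyl carbon C6 carries a carbonyl oxygen and a hydroxyl group and is joined to the methyl carbon C8. In partner B, C4 is a methylene end doubly bonded to N9, and N9 carries a hydroxyl group. In the product N9 bears its hydroxyl group, C6 and C4, while C4 bears C8, which gives an ethyl group on nitrogen. All atoms of both partners reappear in the product. C8-C6 breaks, C8-C4 forms, C6-N9 forms, and C4-N9 drops to a single bond. Read around the ring of four atoms at the transition state, the reacting atoms run C8, C6, N9, C4 and back to C8, so each edge of that ring is one of the four bonds that change.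

The forecaster reasoned that C8-C6 was a strong and essentially unpolarized carbon-carbon bond. It reasoned that the methyl group had no good way to depart as a stabilized fragment. The forecaster argued that the migrating carbon could not keep good overlap with both partners inside so tight a ring. The forecaster concluded that the barrier should be of the kind typical for uncatalyzed four-center insertions. The forecaster pictured C8 bridging C6 and C4 in a roughly rhombic arrangement. It reasoned that both carbons would share the migrating group almost symmetrically, so C8-C6 should be stretched and C8-C4 should be about as long. The forecaster expected bond making and bond breaking to be about equally advanced, and it judged that the transition state should sit centrally between reactant and product.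

Energies enter the discussion at this point, and the level is ωB97M-V/def2-TZVP//B3LYP-D3(BJ)/def2-SVP in the gas phase and the energies are given in electronic energy, unless something else is named; a barrier is counted from the complex of the two partners. The saddle point of the step has a single imaginary frequency of 974i cm-1. The calculation gives a 95.6 kcal/mol barrier in electronic energy above the complex of the two partners at ωB97M-V/def2-TZVP//B3LYP-D3(BJ)/def2-SVP in the gas phase. The blind forecast of 72.0 kcal/mol for the barrier in electronic energy above the complex of the two partners at ωB97M-V/def2-TZVP//B3LYP-D3(BJ)/def2-SVP in the gas phase lies 23.6 kcal/mol under the calculated value. For the step as a whole, the path ends with a reaction energy of -10.0 kcal/mol in electronic energy between the minima at the two ends of the path at ωB97M-V/def2-TZVP//B3LYP-D3(BJ)/def2-SVP in the gas phase. Along the path the bonds change in one stage.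

How are the frontier orbitals of the two partners placed? The calculation places the HOMO of partner A at -7.6 eV at B3LYP-D3(BJ)/def2-SVP and the LUMO of partner A at 0.2 eV at B3LYP-D3(BJ)/def2-SVP. The other molecule has the HOMO of partner B at -7.3 eV at B3LYP-D3(BJ)/def2-SVP and the LUMO of partner B at -0.2 eV at B3LYP-D3(BJ)/def2-SVP. The gap from the HOMO of partner A to the LUMO of partner B at B3LYP-D3(BJ)/def2-SVP, 7.4 eV, and the gap from the HOMO of partner B to the LUMO of partner A at B3LYP-D3(BJ)/def2-SVP, 7.5 eV, are about the same.

The geometry of the ring is the next question. What length does the bond to the methylene carbon reach at the saddle point? The optimised structure has C8-C4 at 2.13 Å at the transition state. The forecast of 2.15 Å for C8-C4 is 0.02 Å longer than the calculated value and counts as a hit. The product end of the path has C8-C4 at 1.53 Å at the product end of the path. And the bond that breaks? The path starts from C8-C6 at 1.50 Å at the reactant end of the path, and the saddle point has C8-C6 at 1.90 Å at the transition state. The forecast of 2.10 Å for C8-C6 is 0.20 Å longer than the calculated value. The new bond to nitrogen is the third length to read, with C6-N9 at 1.60 Å and C6-N9 at 1.36 Å at the product end of the path.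

How is the motion across the saddle point shared among these three bonds? C8-C6 makes up 51% of the stretching of the three forming and breaking bonds in the imaginary mode. C8-C4 makes up 26% of the stretching of the three forming and breaking bonds in the imaginary mode, and C6-N9 makes up 23% of the stretching of the three forming and breaking bonds in the imaginary mode.

For the electronic side of the saddle point, bond orders are Wiberg bond orders in the IAO basis and charges are IAO charges, at B3LYP-D3(BJ)/def2-SVP. Between the two molecules, partner B has given up 0.18 e of charge at the transition state, and partner A has taken up 0.18 e of charge at the transition state. How far has each bond come at this point? The calculation assigns a bond order of 0.32 for C8-C4 at the transition state, a bond order of 0.69 for C6-N9 and a bond order of 0.51 for C8-C6. The remaining bond of the ring has a bond order of 1.29 for C4-N9. C8-C4 stands at 32% of its change in bond order, and C6-N9 stands at 58% of its change in bond order. C8-C6 stands at 50% of its change in bond order. At the transition state, C6-N9 is further along than C8-C4. On average the three forming and breaking bonds stand at 46% of their change in bond order at the transition state. On the position of the saddle point along the path, the blind forecast that the transition state would be central holds: this is a central transition state.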